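Which bonds have to be made and broken, by atom label, in `C[C:8](=[CH2:7])[CH-:4][N+:2]#[C:9]c1cccc(F)c1>>C[C:8]1=[CH:4][N:2]=[C:9](c2cccc(F)c2)[CH2:7]1`? C9-C7 has to be made, and no pair of labelled atoms comes apart. The new bond joins the two ends of an open chain.

The step drawn here, read from left to right, is a 1,5-electrocyclisation of a C-vinyl nitrile ylide.

What is the molecule on the left? It is an open chain of five labelled atoms, in the sequence C7, C8, C4, N2, C9. C9 is triply bonded to N2, which bears the formal positive charge. C4 bears one hydrogen and the formal negative charge. C8 carries a methyl group and is doubly bonded to C7, a methylene end.

What is the molecule on the right? It is a neutral five-membered ring made of the same five atoms. Both formal charges are gone. C4-C8 rises to a double bond, and C8-C7 drops to a single bond. C9-N2, triple on the left, is a double bond on the right.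

What sits at the two ends of the new bond? C9 carries a meta-fluorophenyl group. C7 carries two hydrogens.

Reaction energies are differences between the reactant and the product, each at its lowest located minimum; the comparison is of electronic energies in the gas phase; both levels are run on one set of geometries, from B3LYP-D3(BJ)/def2-SVP.

This step's reaction energy reads -47.0 kcal/mol at M06-2X/def2-TZVP and -50.4 kcal/mol at ωB97M-V/def2-TZVP; that is a shift of -3.4 kcal/mol.

Among the 99 steps counted for this class, the median shift is -3.9 kcal/mol and eight of ten fall between -4.2 kcal/mol and -3.2 kcal/mol; this step, one of those counted, lies inside that span.

On a further step of the class, the class's rule gives its reaction energy at ωB97M-V/def2-TZVP as the one at M06-2X/def2-TZVP less 3.9 kcal/mol; the margin is 0.7 kcal/mol (how far the span above reaches from its median); such a margin covers the move from one level to the other and says nothing of the error left at the second.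

Worked on this step, -47.0 kcal/mol less 3.9 kcal/mol makes -50.9 kcal/mol; the value computed at ωB97M-V/def2-TZVP is -50.4 kcal/mol; the difference, 0.5 kcal/mol, is inside the margin.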